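What does it take to turn the two molecules on the left of `CC(=O)[N-:2]/[N+:6](C)=[N:8]/C.COC[CH:4]=[CH2:3]>>COC[C@H:4]1[N:8](C)[N:6](C)[N:2](C(C)=O)[CH2:3]1` into the ring on the right, and how far does the barrier of this step depend on the kind of calculation?

Two bonds have to be made, N8-C4 and N2-C3. Two drawn double bonds change as well: N8-N6 drops to a single bond, and C4-C3 drops to a single bond. The step drawn here, read from left to right, is a 1,3-dipolar cycloaddition of an azimine to an alkene.

Take the azimine first. It is an open chain of three nitrogens, N2, N6 and N8. N2 carries the formal negative charge and an acetyl group, bonded through its carbonyl carbon. N6, in the middle of the chain, carries the formal positive charge and a methyl group. N8 carries a methyl group and is joined to N6 by the drawn double bond. The outer nitrogens, N2 and N8, are the two atoms that take up new bonds.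

The alkene is methyl allyl ether. C3 is its terminal methylene carbon, bonded to two hydrogens and to C4. C4 bears one hydrogen and the methoxymethyl group. The pairing of the ends is as drawn: N8, with its methyl group, goes to the substituted carbon C4, and N2, with its acetyl group, goes to the methylene carbon C3.

The product is a saturated five-membered ring of three nitrogens and two carbons. Its three nitrogens are neutral and each bears its original group, and C4 is a ring carbon with the methoxymethyl group, drawn as a stereocentre of one configuration.

Electronic energies in the gas phase, barriers from the separated molecules; both levels on geometries from B3LYP-D3(BJ)/def2-SVP. From M06-2X/def2-TZVP to ωB97M-V/def2-TZVP this step's barrier goes from 11.8 kcal/mol to 11.5 kcal/mol: by -0.3 kcal/mol. The 162 steps of its class computed alike show -0.6 kcal/mol in the median for that change, eight of ten between -1.4 kcal/mol and +0.2 kcal/mol: this step lies inside that span. What to allow for on a next step of this class computed alike: 0.8 kcal/mol around the barrier at M06-2X/def2-TZVP with the class's median added, as in eight of ten or more of these steps. For this step the sum is 11.2 kcal/mol and the barrier at ωB97M-V/def2-TZVP 11.5 kcal/mol: 0.3 kcal/mol apart, within the allowance; without the median added the miss is 0.3 kcal/mol; this step is itself among the 162 steps counted.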